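`C[C:3]#[N+:2][C-:6](Cl)[CH:4]=[CH2:1]>>C[C:3]1=[N:2][C:6](Cl)=[CH:4][CH2:1]1`

`CO[C-:6]([CH:4]=[CH2:1])[N+:2]#[C:3]C>>CO[C:6]1=[CH:4][CH2:1][C:3](C)=[N:2]1`

The two reactions shown share their class: either one, taken from left to right as drawn, is a 1,5-electrocyclisation of a C-vinyl nitrile ylide.

Same core in the chloro member and the methoxy member. On the left-hand side of each stands an open chain: C1 double-bonded to C4, C4 bonded to C6, C6 to N2, and N2 triply bonded to C3, which carries a methyl group. Formal minus on C6, formal plus on N2. On the right-hand side stands a five-membered ring of C1, C4, C6, N2 and C3, with no formal charges. New on the right: the C3-C1 bond, which closes the ring. C4-C1 drops to a single bond and C6-C4 rises to a double bond. The carbon-nitrogen triple bond is drawn as a double bond on the right. No bond is gone outright. The one group that changes: chlorine in the chloro member, a methoxy group, attached through its oxygen, in the methoxy member. On both sides it sits directly on C6, an atom whose bonds change.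

Only the level changes; the reaction energies stay electronic and in the gas phase; a difference of 1.0 kcal/mol or less is too close to call; above that, the lower reaction energy is the more negative or less positive one; structures are not part of the comparison: reactants and products are those optimised at B3LYP-D3(BJ)/def2-SVP for both levels; a reaction energy is, for both members, the difference between the reactant and the product, each at its lowest located minimum, left-hand side subtracted from right-hand side.

At B3LYP/def2-SVP the chloro member shows a reaction energy of -40.9 kcal/mol, the methoxy member one of -44.9 kcal/mol; the two differ by 4.0 kcal/mol, with the methoxy member the lower.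

Taken at B3LYP-D3(BJ)/def2-SVP, the reaction energy is -41.9 kcal/mol in the chloro member's case and -45.8 kcal/mol in the methoxy member's: a difference of 3.9 kcal/mol, and the methoxy member lies lower.

The difference, the methoxy member's reaction energy less the chloro member's, is what a formal exchange would cost or give: the methoxy member's reaction forwards together with the chloro member's backwards.

Putting B3LYP-D3(BJ)/def2-SVP in place of B3LYP/def2-SVP shifts the chloro member's reaction energy by -1.0 kcal/mol and the methoxy member's by -0.9 kcal/mol; the difference was -4.0 kcal/mol and becomes -3.9 kcal/mol: a change of 0.1 kcal/mol.

From 98 reactions of this class 112 pairs were formed and counted: the median sizes are 0.9 kcal/mol for the shift of a reaction energy and 0.5 kcal/mol for the change of a difference; in eight pairs out of ten the change stays at 1.0 kcal/mol or less; a lower member is named at B3LYP/def2-SVP in 85 pairs; at B3LYP-D3(BJ)/def2-SVP that member stays lower in 77, gives way in none, and the call is too close in 8; this pair is part of that count.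

Looking ahead to the next pair of this class, estimate the difference at B3LYP-D3(BJ)/def2-SVP by the one at B3LYP/def2-SVP; eight times out of ten the two lie within 1.0 kcal/mol; of the 85 ranked pairs the ranking survives in 77; single reaction energies are shifted more, but less than twice as much: 0.9 kcal/mol against 0.5 kcal/mol in the median; whether either level is right in itself, these counts do not say.

This pair: a change of 0.1 kcal/mol in the difference, within the 1.0 kcal/mol that covers eight pairs in ten; at B3LYP/def2-SVP as at B3LYP-D3(BJ)/def2-SVP, the lower reaction energy belongs to the methoxy member.

How often such an estimate holds was counted on some computed cases of the class; for further cases it may hold less often.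

The reaction energies are better taken from ωB97M-V/def2-TZVP, which on the same geometries gives -52.0 kcal/mol for the chloro member and -54.4 kcal/mol for the methoxy member.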